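`C[S@@H+:2][Si-:7](C1CC1)C1CC1`

A: Begin on the left. S2 carries a methyl group, H2 and a formal positive charge. Its neighbour Si7 carries two cyclopropyl groups, each a three-membered ring, and a formal negative charge. Drawn in full, the step is `C[S@@H+:2][Si-:7](C1CC1)C1CC1>>C[S:2][SiH:7](C1CC1)C1CC1`.

B: So Si7-H2 forms and S2-H2 breaks. H2 passes between two atoms that are already bonded to each other, and the methyl group and both rings stay where they are. Counting neighbours, S2 goes from three to two and Si7 from three to four, and the right side has no formal charges.

A: As drawn, from left to right, this step is a shift of a hydrogen from sulfur to silicon in the Lewis adduct of a silylene with a single thiol molecule, the second half of the insertion into the S-H bond, computed in the gas phase.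

B: Where do the structures come from?

A: The saddle point and the minima on both sides were optimised at B3LYP-D3(BJ)/def2-SVP. Every other level is a single point on those geometries.

B: Then two questions are open. How high is the barrier at that level, and how far does the number differ at the other four?

A: The setting, unless another is named: electronic energy, B3LYP-D3(BJ)/def2-SVP, the gas phase, with a barrier measured from the reactant at its lowest located minimum.

B: Take the shifts ahead of the barriers. What does B3LYP/6-31G(d) do?

A: Going from B3LYP-D3(BJ)/def2-SVP to B3LYP/6-31G(d)//B3LYP-D3(BJ)/def2-SVP, in electronic energy in the gas phase, moves the barrier, counted from the reactant at its lowest located minimum, by 0.3 kcal/mol: the two values count as about the same.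

B: And B3LYP-D3(BJ)/6-31G(d)?

A: Going from B3LYP-D3(BJ)/def2-SVP to B3LYP-D3(BJ)/6-31G(d)//B3LYP-D3(BJ)/def2-SVP, in electronic energy in the gas phase, moves the barrier, counted from the reactant at its lowest located minimum, by 0.9 kcal/mol: the two values count as about the same.

B: Now another functional and another basis set, ωB97M-V/def2-TZVP. What happens there?

A: Going from B3LYP-D3(BJ)/def2-SVP to ωB97M-V/def2-TZVP//B3LYP-D3(BJ)/def2-SVP, in electronic energy in the gas phase, raises the barrier, counted from the reactant at its lowest located minimum, by 2.9 kcal/mol.

B: The remaining one is ωB97X-D/def2-SVP, and its basis set is that of the geometry's own level. What does it do?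

A: Going from B3LYP-D3(BJ)/def2-SVP to ωB97X-D/def2-SVP//B3LYP-D3(BJ)/def2-SVP, in electronic energy in the gas phase, moves the barrier, counted from the reactant at its lowest located minimum, by 0.8 kcal/mol: the two values count as about the same.

B: Now the barriers themselves, starting from the geometry's own level and then in the same order.

A: Keeping the structures of the saddle point and of the minima on both sides as B3LYP-D3(BJ)/def2-SVP gave them, the barrier in electronic energy above the reactant at its lowest located minimum in the gas phase is 12.1 kcal/mol at B3LYP-D3(BJ)/def2-SVP, 11.8 kcal/mol at B3LYP/6-31G(d), 13.0 kcal/mol at B3LYP-D3(BJ)/6-31G(d), 15.0 kcal/mol at ωB97M-V/def2-TZVP and 12.9 kcal/mol at ωB97X-D/def2-SVP.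

B: What about the energy between the two ends of the step, in that order?

A: The calculation assigns the step a -49.0 kcal/mol reaction energy in electronic energy between the reactant and the product, each at its lowest located minimum at B3LYP-D3(BJ)/def2-SVP in the gas phase. Next comes a -51.6 kcal/mol reaction energy in electronic energy between the reactant and the product, each at its lowest located minimum at B3LYP/6-31G(d)//B3LYP-D3(BJ)/def2-SVP in the gas phase. Then comes a -51.1 kcal/mol reaction energy in electronic energy between the reactant and the product, each at its lowest located minimum at B3LYP-D3(BJ)/6-31G(d)//B3LYP-D3(BJ)/def2-SVP in the gas phase. The fourth entry is a -50.9 kcal/mol reaction energy in electronic energy between the reactant and the product, each at its lowest located minimum at ωB97M-V/def2-TZVP//B3LYP-D3(BJ)/def2-SVP in the gas phase. The fifth is a -52.3 kcal/mol reaction energy in electronic energy between the reactant and the product, each at its lowest located minimum at ωB97X-D/def2-SVP//B3LYP-D3(BJ)/def2-SVP in the gas phase.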